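The forecaster could see the two drawn molecules, the atoms that react and the bonds that change. It could see no energy, no optimised geometry and no bond order. The whole reaction as drawn is `C/[N+:3]([CH2-:9])=[CH:6]/C#N.C1[CH:8]=[CH:5]1>>C[N:3]1[CH2:9][C@H:5]2C[C@H:8]2[C@@H:6]1C#N`, and partner A is `[CH2-:9]/[N+:3](C)=[CH:6]\C#N`, which bears N3, C6 and C9, and partner B is `[CH:5]1=[CH:8]C1`, which bears C5 and C8.

What do the drawings say by themselves? In partner A the positively charged N3 carries a methyl group and lies between two carbons. C9 is a methylene end with the formal negative charge. C6 bears one hydrogen and the cyano group. Partner B is a ring of three carbons with one double bond. C6-C8 forms and C9-C5 forms, so a five-membered ring closes onto the three-membered one, and the product `CN1C[C@H]2C[C@H]2[C@@H]1C#N` is bicyclic.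

How high should the barrier be? The forecaster reasoned that the dipole has a high-lying filled frontier orbital. It reasoned that the small ring would be a willing partner, since its alkene carbons would find relief on going toward tetrahedral. The forecaster thought that both factors point to an easy climb, and that bare electronic energies would make it easier still.

How long should the two forming bonds be at the saddle point? The forecaster judged the bare methylene end to be the more nucleophilic terminus of the dipole. It reasoned that the cyano group would draw charge away from the other end. The symmetric ring was expected to offer nothing against this difference. The contact at the methylene end was therefore expected to be the shorter of the two.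

Where on the path should the saddle point lie? The forecaster expected a strongly exothermic reaction. It reasoned that the transition state should therefore look like the separated molecules, with both new bonds still long.

Now the calculation, beginning with geometry. The endo saddle point has C6-C8 at 2.63 Å at the transition state. For this contact, the forecast of 2.45 Å for C6-C8 was 0.18 Å too short.

The other contact is the one at the methylene end, and the optimised structure shows C9-C5 at 2.47 Å. The forecast of 2.20 Å for C9-C5 was 0.27 Å too short. Set side by side, C6-C8 at the transition state, 2.63 Å, is longer than C9-C5, 2.47 Å.

How far have the bonds come? A convention is needed here: the charges are IAO charges and the bond orders are of Wiberg's kind, in the IAO basis, at B3LYP-D3(BJ)/def2-SVP. By this count, C6-C8 stands at 13% of its change in bond order at the transition state, and C9-C5 stands at 17% of its change in bond order. Over both, the two forming bonds have made 15% of their change in bond order on average. As to the place of the saddle point, the blind forecast that the transition state would be early holds: the saddle point is early.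

What does it cost to reach this geometry? For the energies, the level is ωB97M-V/def2-TZVP//B3LYP-D3(BJ)/def2-SVP in the gas phase and the energies are given in electronic energy, unless something else is named; a barrier is counted from the separated molecules. Splitting the climb into its parts, the 3.8 kcal/mol of electronic energy to distort partner A, the 3.1 kcal/mol of electronic energy to distort partner B and the electronic interaction energy of -11.4 kcal/mol between them add up to the barrier of -4.5 kcal/mol in electronic energy above the separated molecules at B3LYP-D3(BJ)/def2-SVP in the gas phase.

The end of the path is marked by a reaction energy of -92.6 kcal/mol in electronic energy between the separate, relaxed molecules of the two sides at ωB97M-V/def2-TZVP//B3LYP-D3(BJ)/def2-SVP in the gas phase.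

That leaves the height of the saddle point itself. The calculation finds a barrier in electronic energy above the separated molecules at ωB97M-V/def2-TZVP//B3LYP-D3(BJ)/def2-SVP in the gas phase that comes to -2.4 kcal/mol. Against this number, the blind forecast of 5.0 kcal/mol for the barrier in electronic energy above the separated molecules at ωB97M-V/def2-TZVP//B3LYP-D3(BJ)/def2-SVP in the gas phase was 7.4 kcal/mol too high.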